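The drawing to work from is `Cc1ccc(/[N:9]=[CH:5]/[CH:1]=[CH:8]\[O:7][C:3](C)=O)cc1>>Cc1ccc([N:9]([C:3](C)=O)/[CH:5]=[CH:1]\[CH:8]=[O:7])cc1`. On the left, N9 is an imine nitrogen with a para-tolyl ring on it and a double bond to C5. C5 is joined to C1, and C1 has a double bond to C8. C8 carries O7, and O7 carries the acetyl group through its carbonyl carbon, C3. On the right, the same acetyl group sits on N9, and O7 has become the oxygen of an aldehyde at the end of the chain. Reading across, N9-C3 forms and O7-C3 breaks. C5-C1 and C8-O7 each rise to a double bond, while N9-C5 and C1-C8 each drop to a single bond. The step drawn here, read from left to right, is a 1,5-shift of an acyl group from oxygen to nitrogen.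

What should such a move cost? The forecaster reasoned that the nitrogen lone pair would add to C3 as the bond to O7 lengthened. The forecaster pictured one transition state with both partial bonds in place. The forecaster argued that a route through a tetrahedral intermediate would separate charge and should be costly. The tolyl ring was thought to help the nitrogen slightly. The forecaster judged that swapping the bond to oxygen for the bond to nitrogen at this carbon would still cost energy. For the overall change, the forecaster argued that an amide should be more stable than an ester. It reasoned that a conjugated enal should beat an enol ester plus an imine. The lost conjugation between the imine and the aryl ring was thought to temper that gain. The step as a whole should then run downhill.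

Before any energy, a note on the count: energies are given in electronic energy at ωB97M-V/def2-TZVP//B3LYP-D3(BJ)/def2-SVP in the gas phase, unless something else is named, and a barrier is counted from the reactant at its lowest located minimum. For the acetyl shift, the calculation arrives at a barrier in electronic energy above the reactant at its lowest located minimum at ωB97M-V/def2-TZVP//B3LYP-D3(BJ)/def2-SVP in the gas phase that comes to 15.3 kcal/mol. The blind forecast of 28.0 kcal/mol for the barrier in electronic energy above the reactant at its lowest located minimum at ωB97M-V/def2-TZVP//B3LYP-D3(BJ)/def2-SVP in the gas phase came out 12.7 kcal/mol too high.

Where does the count start? Tracing the path back from the saddle point gives a starting point of its own, and from there the climb is a barrier in electronic energy above the minimum at the reactant end of the path at ωB97M-V/def2-TZVP//B3LYP-D3(BJ)/def2-SVP in the gas phase that comes to 11.1 kcal/mol.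

Next, the method changes while the structures stay put: keeping the structures of the saddle point and of the minima on both sides as B3LYP-D3(BJ)/def2-SVP gave them, the barrier in electronic energy above the reactant at its lowest located minimum in the gas phase is 12.7 kcal/mol at B3LYP-D3(BJ)/def2-SVP, 18.3 kcal/mol at B3LYP/6-31G(d), 15.7 kcal/mol at M06-2X/6-311+G(d,p), 14.6 kcal/mol at ωB97X-D/6-311+G(d,p) and 15.3 kcal/mol at ωB97M-V/def2-TZVP. Each method can also be set beside the one that made the geometries. Set against B3LYP-D3(BJ)/def2-SVP, B3LYP/6-31G(d)//B3LYP-D3(BJ)/def2-SVP raises the barrier, counted from the reactant at its lowest located minimum, by 5.6 kcal/mol, both in electronic energy in the gas phase. On the same footing, set against B3LYP-D3(BJ)/def2-SVP, M06-2X/6-311+G(d,p)//B3LYP-D3(BJ)/def2-SVP raises the barrier, counted from the reactant at its lowest located minimum, by 3.0 kcal/mol, both in electronic energy in the gas phase. The third comparison runs like this: set against B3LYP-D3(BJ)/def2-SVP, ωB97X-D/6-311+G(d,p)//B3LYP-D3(BJ)/def2-SVP raises the barrier, counted from the reactant at its lowest located minimum, by 1.9 kcal/mol, both in electronic energy in the gas phase.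

Solvent comes last. Going from the gas phase to a conductor-like polarizable continuum model of acetonitrile at B3LYP-D3(BJ)/def2-SVP, in electronic energy, moves the barrier, counted from the reactant at its lowest located minimum, by 0.5 kcal/mol, which counts as about the same, and going from the gas phase to the SMD (solvation model based on density) continuum model of acetonitrile at B3LYP-D3(BJ)/def2-SVP, in electronic energy, moves the barrier, counted from the reactant at its lowest located minimum, by 0.6 kcal/mol, which counts as about the same. Likewise, going from the gas phase to a conductor-like polarizable continuum model of toluene at B3LYP-D3(BJ)/def2-SVP, in electronic energy, moves the barrier, counted from the reactant at its lowest located minimum, by 0.2 kcal/mol, which counts as about the same, and going from the gas phase to the SMD (solvation model based on density) continuum model of toluene at B3LYP-D3(BJ)/def2-SVP, in electronic energy, moves the barrier, counted from the reactant at its lowest located minimum, by 0.6 kcal/mol, which counts as about the same.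

That leaves the place where the step leads. The rearrangement has a reaction energy in electronic energy between the separate, relaxed molecules of the two sides at ωB97M-V/def2-TZVP//B3LYP-D3(BJ)/def2-SVP in the gas phase that comes to -5.2 kcal/mol. The blind forecast of -12.0 kcal/mol for the reaction energy in electronic energy between the separate, relaxed molecules of the two sides at ωB97M-V/def2-TZVP//B3LYP-D3(BJ)/def2-SVP in the gas phase came out 6.8 kcal/mol too low. The path shows a reaction energy in electronic energy between the minima at the two ends of the path at ωB97M-V/def2-TZVP//B3LYP-D3(BJ)/def2-SVP in the gas phase that comes to -4.0 kcal/mol. The geometry's own method shows a reaction energy in electronic energy between the minima at the two ends of the path at B3LYP-D3(BJ)/def2-SVP in the gas phase that comes to -5.1 kcal/mol.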